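Look at the two reactants as drawn before you think about any energy. The methylamino member is `C#[C:6][CH:9](C)[O:7][C:2](=O)NC`, and the hydroxy member is `C#[C:6][CH:9](C)[O:7][C:2](=O)O`. In both, C2 is a carbonyl carbon bonded to the ether oxygen O7, O7 is bonded to C9, and C9 carries a methyl group, a hydrogen and the alkyne carbon C6. Where does the one change sit? It sits on C2 itself, an atom that takes part in two of the changing bonds. Everything on C9, O7 and C6 is the same in the two reactants.

What has to happen between reactant and products? Take the methylamino case, `C#[C:6][CH:9](C)[O:7][C:2](=O)NC>>C[CH:9]=[O:7].C#[C:6][C:2](=O)NC`. C2-C6 forms. C9-C6 breaks, and C2-O7 breaks. In the products C9 and O7 belong to acetaldehyde, where C9-O7 rises to a double bond, and C2 is bonded to the alkyne. At the saddle point the reacting atoms form a ring of four atoms in each member.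

What would you say about the barriers from the structures alone? The forecaster reasoned that nitrogen donates its lone pair to C2 more strongly than oxygen does. It reasoned that the methylamino reactant would be stabilised more firmly in its delocalised form. The forecaster argued that C2 must distort and accept electron density from C6 as the new bond forms, so that a less electrophilic C2 should be less willing to be attacked. It expected the methylamino member to give up more of that stabilisation on distortion. The forecaster concluded that the hydroxy member would have the lower barrier, and it expected a clearly visible gap from one substituent on a reacting carbon.

A word on conventions: barriers are counted from the reactant as the data set optimised it on its own; unless something else is named they are given in electronic energy, in the gas phase, at B3LYP-D3/TZVP. The energies are the RGD1 data set's own, at B3LYP-D3/TZVP; the set assigned each saddle point to its reaction with a trained classifier and reports no path followed from any of them at a DFT level; bond orders and charges are ours, at B3LYP-D3(BJ)/def2-SVP on the data set's geometries. On which member comes out where: the blind forecast that the hydroxy member would have the lower barrier holds: the barrier in electronic energy at B3LYP-D3/TZVP in the gas phase (above the reactant as the data set optimised it on its own) for the methylamino member, 84.7 kcal/mol, is higher than that for the hydroxy member, 81.2 kcal/mol. As for the size of the gap, the blind forecast of 3.0 kcal/mol for the gap by which the hydroxy member would lie below the other, both barriers taken in electronic energy at B3LYP-D3/TZVP in the gas phase (above the reactant as the data set optimised it on its own), came out 0.5 kcal/mol too small, which counts as a hit. Between the two members, the barrier in electronic energy at B3LYP-D3/TZVP in the gas phase (above the reactant as the data set optimised it on its own) of the methylamino member lies 3.5 kcal/mol above that of the hydroxy member.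

Now the two saddle points. The group stands on C2. The bond to ask about next is C2-C6, and here C2-C6 at the transition state of the hydroxy member, 1.79 Å, is shorter than that bond at the transition state of the methylamino member, 1.85 Å. What about the rest of the ring? You need one definition: by bond order is meant the Wiberg bond order in the IAO basis, at B3LYP-D3(BJ)/def2-SVP on the data set's geometries. With that in hand, the two members are about the same in the C9-C6 distance, the C2-O7 distance, the share of its change in bond order that C2-C6 has made, the share of its change in bond order that C9-C6 has made and the share of its change in bond order that C2-O7 has made, all at the transition state. Within each member you can compare the two breaking bonds: C2-O7 is further along than C9-C6 at the transition state of the methylamino member, and at the transition state of the hydroxy member, C9-C6 is less advanced than C2-O7. On position, the transition state is central in both members. And where do the products lie? In the calculation, the reaction energy in electronic energy at B3LYP-D3/TZVP in the gas phase (between the molecules of the two sides, each as the data set optimised it on its own) for the hydroxy member, 17.9 kcal/mol, and that for the methylamino member, 18.6 kcal/mol, are about the same.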